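Two bonds have to be made in `Br[C:8]#[N+:1][O-:5].COC(=O)[C:3]#[C:9]c1ccccc1>>COC(=O)[c:3]1[o:5][n:1][c:8](Br)[c:9]1-c1ccccc1`: C8-C9 and O5-C3, and none has to be broken outright. The step drawn here, read from left to right, is a 1,3-dipolar cycloaddition of a nitrile oxide to an alkyne. The nitrile oxide `[O-:5][N+:1]#[C:8]Br` is a chain of three atoms with a bromine atom at its carbon end: C8 carries the bromine and is triply bonded to N1, N1 bears the formal positive charge, and O5, singly bonded to N1, bears the formal negative charge. The alkyne `COC(=O)[C:3]#[C:9]c1ccccc1` has different groups at its two ends: C3 carries a methyl ester group, attached through the carbonyl carbon, and C9 carries a phenyl ring. As drawn, the carbon end of the nitrile oxide pairs with the phenyl-bearing alkyne carbon, and its oxygen end pairs with the ester-bearing alkyne carbon. C8-N1 and C9-C3, each drawn as a triple bond on the left, become bonds of the new ring on the right. The product `COC(=O)[c:3]1[o:5][n:1][c:8](Br)[c:9]1-c1ccccc1` is an isoxazole, a five-membered ring of O5, N1, C8, C9 and C3 with no formal charges, in which O5 now links N1 to C3 and C8 is bonded to C9.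
Electronic energies in the gas phase, barriers from the separated molecules; both levels on geometries from B3LYP-D3(BJ)/def2-SVP. -4.0 kcal/mol: by so much this step's barrier moves from M06-2X/def2-TZVP, 16.0 kcal/mol, to ωB97M-V/def2-TZVP, 12.0 kcal/mol. Eight of ten of the 138 steps of its class computed alike show a move between -3.8 kcal/mol and -1.6 kcal/mol, with a median of -3.0 kcal/mol: this step lies under the lower end of that span. For a next step of this class computed alike, add the class's median to its barrier at M06-2X/def2-TZVP and allow 1.4 kcal/mol either way for the barrier at ωB97M-V/def2-TZVP: in the class itself that held for eight of ten or more of the steps. Left as it stands, this step's 16.0 kcal/mol at M06-2X/def2-TZVP lies 4.0 kcal/mol from its barrier at ωB97M-V/def2-TZVP; adding the median gives 13.0 kcal/mol and leaves 1.0 kcal/mol: within the allowance; the allowance is the longer of the span's two sides from the median, so a step beyond the end nearer the median can still lie within the allowance. The 138 steps counted include this step.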